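`N#C[C:3]1=[C:7](C#N)[C@@:2]2(C3CC3)[CH:4]=[CH:6][C@@H:9]1[CH2:5][CH2:8]2`

Cyano groups stand on C3 and C7, a cyclopropyl group stands on the bridgehead C2, and the other bridgehead, C9, bears one hydrogen: `N#C[C:3]1=[C:7](C#N)[C@@:2]2(C3CC3)[CH:4]=[CH:6][C@@H:9]1[CH2:5][CH2:8]2>>N#C[c:3]1[c:7](C#N)[c:2](C2CC2)[cH:4][cH:6][cH:9]1.[CH2:5]=[CH2:8]`. The step drawn here, read from left to right, is a retro-Diels-Alder loss of an alkene from a bicyclooctadiene to an arene.

What is the reactant? `N#C[C:3]1=[C:7](C#N)[C@@:2]2(C3CC3)[CH:4]=[CH:6][C@@H:9]1[CH2:5][CH2:8]2` is a bicyclic compound with C2 and C9 as its bridgeheads. Three bridges of two carbons link them. C7 and C3 form one bridge, joined by a double bond, with C7 bonded to C2 and C3 bonded to C9. C4 and C6 form the second, also joined by a double bond, with C4 bonded to C2 and C6 bonded to C9. C8 and C5 form the third, joined by a single bond, with C8 bonded to C2 and C5 bonded to C9. Both of these carbons are methylene groups.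

Which bonds break? C2-C8 and C9-C5 break, the two bonds that tie the saturated bridge to the bridgeheads. No pair of atoms unbonded in the reactant becomes bonded.

Which bonds change their order? C5-C8 rises to a double bond. In the six-membered ring of C2, C7, C3, C9, C6 and C4, the four bonds C2-C7, C2-C4, C3-C9 and C9-C6, drawn single in the reactant, gain double-bond character. C7-C3 and C6-C4, drawn double in the reactant, are bonds of a benzene ring in the product. The bonds to the cyano groups and the cyclopropyl group stand outside the changes.

What is new in the products? `N#C[c:3]1[cH:9][cH:6][cH:4][c:2](C2CC2)[c:7]1C#N` has that benzene ring, with C2 bearing the cyclopropyl group and C9 its one hydrogen, and `[CH2:5]=[CH2:8]` is ethylene, built from C5 and C8.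

Barriers from the reactant at its lowest located minimum, in electronic energy, in the gas phase, on geometries optimised at B3LYP-D3(BJ)/def2-SVP. At B3LYP-D3(BJ)/def2-SVP this step's barrier is 28.2 kcal/mol, at B3LYP-D3(BJ)/def2-TZVP 25.7 kcal/mol: a move by -2.5 kcal/mol. Of its class 78 steps are computed alike: for them that move has a median of -2.5 kcal/mol, and eight of ten lie between -2.8 kcal/mol and -2.1 kcal/mol: this step lies inside that span. In eight of ten or more of these steps the class's median, added to the barrier at B3LYP-D3(BJ)/def2-SVP, gave the barrier at B3LYP-D3(BJ)/def2-TZVP to within 0.4 kcal/mol: on a next step of the class computed alike allow for that much. On this step itself 28.2 kcal/mol with the median added gives 25.7 kcal/mol, 0.0 kcal/mol from the 25.7 kcal/mol at B3LYP-D3(BJ)/def2-TZVP: within that allowance. This step's barrier is better taken from ωB97M-V/def2-TZVP, which on the same geometries gives 34.7 kcal/mol.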